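How high is the barrier when these two partners close a ring, and is it one figure or several?

Let us begin with what stands on the reacting atoms in `C/[N+:2]([CH2-:9])=[CH:1]\C#N.CS[C:3]#[CH:7]>>CS[C:3]1=[CH:7][CH2:9][N:2](C)[C@H:1]1C#N`. In the left-hand partner, N2 carries a methyl group and a formal positive charge. C9 is a methylene end bonded to N2, and it carries the formal negative charge. C1 is doubly bonded to N2, and it holds one hydrogen and the cyano group. In the right-hand partner, C3 and C7 are the two carbons of a triple bond. C3 carries the methylthio group through its sulfur, and C7 carries one hydrogen. So the two ends of the left-hand partner, C9 and C1, stand on either side of N2, and the two ends of the right-hand partner are C3 and C7.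

Now follow the labels across the arrow. C9 is bonded to C7 on the right, and C1 is bonded to C3: C9-C7 forms and C1-C3 forms in the same step. The product as drawn holds a five-membered ring of four carbons and one nitrogen. C3 and C1 are neighbours in that ring, so the methylthio group and the cyano group stand on adjacent ring atoms. N2 lies between C1 and C9 and keeps its methyl group, and the product as drawn carries no formal charges. C1 now bears four different groups: its hydrogen, the cyano group, N2 and C3. The product is drawn with one defined configuration at that carbon. The question now is how high the saddle point between these structures lies.

Energies are electronic, at B3LYP-D3(BJ)/def2-SVP; the barrier is counted from the complex of the two partners; each number in a solvent rests on single points at the gas-phase geometries and is set against the gas phase; 0.5 kcal/mol or less counts as about the same. For this step the calculation finds a barrier of 3.6 kcal/mol in the gas phase. For acetonitrile, the conductor-like model raises the barrier by 1.3 kcal/mol; SMD raises it by 0.9 kcal/mol. For toluene, the conductor-like model raises the barrier by 0.7 kcal/mol; SMD raises it by 0.2 kcal/mol: the second counts as about the same as in the gas phase. The sulfur stays bonded to C3 on both sides of the arrow. Of the two solvents in the conductor-like model, acetonitrile gives the higher barrier, by 0.6 kcal/mol. By charge is meant the IAO charge. The labelled atoms are C1, the carbon with the cyano group; N2, the nitrogen with the methyl group; C3, the carbon with the methylthio group; C7, the alkyne carbon with the hydrogen; and C9, the methylene end; at them C1-C3 and C9-C7 form, C1-N2 goes from double to single, and C3-C7 is drawn triple on the left and double on the right. The labelled atoms bear about as much charge, whatever its sign, at the transition state as at the reactant end of the path. Of every 100 steps computed alike whose labelled atoms bear about as much charge, signs aside, at the transition state, acetonitrile in the conductor-like model lowers the barrier in 51, leaves it about the same in 33 and raises it in 16: this step is one of the 16 with the higher barrier; in SMD acetonitrile raises this step's barrier.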